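Look at what hangs on each reacting atom, and trust only what the drawing shows. The step as drawn is `CC(=O)[N-:1]/[N+:2](C)=[N:4]/C.CO/[CH:6]=[CH:3]/C>>CO[C@@H:6]1[N:1](C(C)=O)[N:2](C)[N:4](C)[C@H:3]1C`. The step drawn here, read from left to right, is a 1,3-dipolar cycloaddition of an azimine to an alkene. In the azimine `CC(=O)[N-:1]/[N+:2](C)=[N:4]/C`, a chain of three nitrogens runs N1, N2, N4. N1 carries the acetyl group and the formal negative charge. N2, in the middle of the chain, carries a methyl group and the formal positive charge. N4, at the other end of the chain, carries a methyl group and is drawn with a double bond to N2. In the alkene `CO/[CH:6]=[CH:3]/C`, C6 bears the methoxy group, C3 bears a methyl group, and the two carbons are joined by a double bond.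

Two bonds form, N4-C3 and N1-C6. The methoxy carbon therefore ends up bonded to the nitrogen with the acetyl group, and the methyl-bearing carbon C3 ends up bonded to N4. C3-C6 and N4-N2, each drawn double in the reactants, drops to a single bond. The product `CO[C@H:6]1[C@H:3](C)[N:4](C)[N:2](C)[N:1]1C(C)=O` holds a five-membered ring of N1, N2, N4, C3 and C6, and its drawing shows no formal charge on any atom. The transition state here is exo, with the methyl group on C3 as the reference group.

The drawing gives the two ends of the step and stops there. The height and the position of the transition state are open, and any number taken from the calculation comes with its terms: unless something else is named, an energy here is an electronic energy at B3LYP-D3(BJ)/def2-SVP in the gas phase, and a barrier is counted from the complex of the two partners. For the bonds, the bond orders are of Wiberg's kind, in the IAO basis.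

Where on the path does the transition state lie? The transition state lies at 42% of the stretch of the path in which the bonds change. Does that make it early or late? Judged by how far the bond changes have come, the transition state is early. A sceptic checks the atoms as well: what do N4-C3 and N1-C6 measure at that transition state? At 42% of the stretch of the path in which the bonds change the electronic energy at B3LYP-D3(BJ)/def2-SVP in the gas phase is 9.7 kcal/mol above the complex of the two partners, with N4-C3 at 2.12 Å (bond order 0.38), N1-C6 at 2.22 Å (0.28).

How high is the climb to that point? The calculation arrives at a barrier in electronic energy above the complex of the two partners at B3LYP-D3(BJ)/def2-SVP in the gas phase that comes to 9.7 kcal/mol. Beside it stands a barrier in electronic energy above the complex of the two partners at ωB97M-V/def2-TZVP//B3LYP-D3(BJ)/def2-SVP in the gas phase that comes to 13.7 kcal/mol. The path has a single stage.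

And further on, where do N4-C3 and N1-C6 stand? At 99% of the stretch of the path in which the bonds change the electronic energy at B3LYP-D3(BJ)/def2-SVP in the gas phase is 25.8 kcal/mol below the complex of the two partners, with N4-C3 at 1.51 Å (bond order 0.95), N1-C6 at 1.57 Å (0.88). The point at 99% of that stretch is not the path's end: its energy stands 11.2 kcal/mol above the minimum at the product end of the path. The step carries a -37.0 kcal/mol reaction energy in electronic energy between the minima at the two ends of the path at B3LYP-D3(BJ)/def2-SVP in the gas phase.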